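Reacting atoms first, as drawn. In the azide `N#CC[N:2]=[N+:3]=[N-:7]`, N2 carries a methylene group, and that methylene carries a cyano group; N3 is the central nitrogen, with the formal plus charge, and N7 is the end nitrogen, with the formal minus charge and no substituent. In the alkyne `CC[C:8]#[CH:1]`, C8 carries an ethyl group and C1 carries one hydrogen, so the two alkyne carbons are different. The drawn product is `CC[c:8]1[n:2](CC#N)[n:3][n:7][cH:1]1`.

As drawn, from left to right, this step is a 1,3-dipolar cycloaddition of an azide to an alkyne.

Neither partner has a ring as drawn. The azide has a chain of three nitrogens, N2, N3 and N7, and the alkyne has two carbons joined by a triple bond. The drawing links the two ends of the nitrogen chain to the two alkyne carbons. Two bonds form. N2-C8 joins the substituted nitrogen to the carbon with the ethyl group, and N7-C1 joins the end nitrogen to the carbon with the hydrogen. No bond breaks as drawn: N2-N3, N3-N7 and C8-C1 all remain as bonds between the same atoms. Nothing changes in the cyano group, the methylene or the ethyl group as drawn. At the saddle point, N2, N3, N7, C1 and C8 form a ring of five atoms.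

The product has a new five-membered ring of three nitrogens and two carbons. In it, C8 bears the ethyl group, N2 bears the methylene with its cyano group, and C1 keeps its hydrogen, so the two substituents stand on neighbouring ring atoms.

Gas phase, electronic energies, barriers from the separated molecules; the geometries come from B3LYP-D3(BJ)/def2-SVP.

Between B3LYP/def2-SVP and B3LYP-D3(BJ)/def2-SVP this step's barrier moves by -5.6 kcal/mol: from 18.4 kcal/mol to 12.8 kcal/mol.

That move has a median of -6.6 kcal/mol in its class (125 steps computed alike) and runs from -8.0 kcal/mol to -5.2 kcal/mol in eight of ten: this step lies inside that span.

For a next step of this class computed alike: add the class's median to the barrier at B3LYP/def2-SVP and allow for 1.4 kcal/mol: so near the sum came to the barrier at B3LYP-D3(BJ)/def2-SVP in eight of ten or more of these steps.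

For this step the sum is 11.8 kcal/mol and the barrier at B3LYP-D3(BJ)/def2-SVP 12.8 kcal/mol: 1.0 kcal/mol apart, within the allowance.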